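The alkene `CC/[CH:1]=[CH:4]/C` carries an ethyl group on C1 and a methyl group on C4, and these two carbons share the double bond. Each of them also holds one hydrogen. The partner, `[CH2:8]=[N+:3]=[N-:6]`, is a chain of three atoms: the methylene carbon C8, the central nitrogen N3 with a formal positive charge, and the terminal nitrogen N6 with a formal negative charge.

Which bonds can form? The chain ends C8 and N6 must each find one alkene carbon, and there are two ways to assign them. On path 1, C8-C4 forms and N6-C1 forms: `[CH2:8]=[N+:3]=[N-:6].CC/[CH:1]=[CH:4]/C>>CC[C@@H:1]1[N:6]=[N:3][CH2:8][C@H:4]1C`. On path 2, C8-C1 forms and N6-C4 forms: `[CH2:8]=[N+:3]=[N-:6].CC/[CH:1]=[CH:4]/C>>CC[C@H:1]1[CH2:8][N:3]=[N:6][C@@H:4]1C`.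

What do the two paths share? On each, two bonds form in the same step, C8-N3 drops to a single bond, and the alkene bond between C1 and C4 drops to a single bond. On each, the reacting atoms form a ring of five atoms at the transition state. Path 1 ends in `CC[C@@H:1]1[N:6]=[N:3][CH2:8][C@H:4]1C`, with the ethyl-bearing C1 attached to N6. Path 2 ends in `CC[C@H:1]1[CH2:8][N:3]=[N:6][C@@H:4]1C`, with the methyl-bearing C4 attached to N6.

What would the structures alone lead one to expect of the two barriers? The forecaster reasoned that methyl and ethyl would act on the alkene in almost the same way. It thought that the chain would then have no strong electronic preference for either carbon. The forecaster argued that the forming ring would be alike on both paths. The forecaster expected that the two barriers would come out about the same, with path 1 marginally the easier.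

Energies are given in electronic energy at ωB97M-V/def2-TZVP//B3LYP-D3(BJ)/def2-SVP in the gas phase, unless something else is named, and a barrier is counted from the separated molecules. On the height of the two paths, the blind forecast that the two barriers would come out about the same holds: the barrier in electronic energy above the separated molecules at ωB97M-V/def2-TZVP//B3LYP-D3(BJ)/def2-SVP in the gas phase on path 1, 18.7 kcal/mol, and that on path 2, 18.5 kcal/mol, are about the same.

How wide is the gap between them? The barrier in electronic energy above the separated molecules at ωB97M-V/def2-TZVP//B3LYP-D3(BJ)/def2-SVP in the gas phase of path 2 and that of path 1 lie 0.2 kcal/mol apart, which counts as about the same. Path 2 and path 1 lie too close to name a winner.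

Next come the two saddle points themselves. The bond orders are of Wiberg's kind, in the IAO basis and the charges are IAO charges, at B3LYP-D3(BJ)/def2-SVP. Take the new bonds of path 1: C8-C4 stands at 36% of its change in bond order at the transition state of path 1, and N6-C1 stands at 30% of its change in bond order. With the two alkene carbons exchanged, C8-C1 stands at 36% of its change in bond order at the transition state of path 2, and N6-C4 stands at 29% of its change in bond order. Across the pair, the transition state is early in both paths.

What of the charges on the atoms that meet? For the two ends of the chain, the two paths are about the same in the charge on C8 and the charge on N6, all at the transition state. The alkene carbons are the atoms that exchange partners between the paths. Path 1 has a charge of -0.14 e on C4 at the transition state of path 1 and a charge of -0.16 e on C1. Path 2 has a charge of -0.14 e on C1 at the transition state of path 2 and a charge of -0.15 e on C4.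

What do the two products come to? Each is a five-membered ring with a nitrogen-nitrogen double bond, and the two rings differ in which alkene carbon is attached to N6. For this pair, the reaction energy in electronic energy between the separate, relaxed molecules of the two sides at ωB97M-V/def2-TZVP//B3LYP-D3(BJ)/def2-SVP in the gas phase on path 1, -39.2 kcal/mol, and that on path 2, -39.2 kcal/mol, are about the same.

The functional used for the geometries supplies a second pair of barriers: the barrier in electronic energy above the separated molecules at B3LYP-D3(BJ)/def2-SVP in the gas phase on path 1, 14.9 kcal/mol, and that on path 2, 14.7 kcal/mol, are about the same.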